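We write the step on the board: `C[S@:5]([CH2:1][C:9](Oc1ccccc1)=[CH2:2])=[O:3]>>C[S:5][O:3][CH2:2][C:9](Oc1ccccc1)=[CH2:1]`. Sulfur S5 carries a methyl group and the oxygen O3, and it is joined to the methylene carbon C1. C1 is joined to C9, which bears the phenoxy group and the terminal methylene C2. The phenoxy group stays on C9 on both sides of the arrow. Reading across, C2-O3 forms and C1-S5 breaks. C9-C1 rises to a double bond, C2-C9 drops to a single bond, and S5-O3 drops to a single bond as well. The reacting atoms form a ring of five atoms at the transition state. The step drawn here, read from left to right, is a [2,3]-sigmatropic rearrangement of an allylic sulfoxide or selenoxide (the Mislow-Evans type).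

The forecaster reasoned that the partly double sulfur-oxygen bond of the sulfoxide had to be given up for a weaker single bond. It judged that the sulfoxide was the stabler partner, so it expected the step to be uphill in electronic energy. The forecaster expected the phenoxy group to do little to that balance. The forecaster thought that this group would make the alkene electron-rich, and it mistakenly reasoned that the oxygen would then bond to C2 more easily, although the sulfoxide oxygen is nucleophilic and is better matched with an electron-poor carbon. The forecaster expected this step to run readily, with the barrier eased a little further.

Now we need a common yardstick: energies are given in electronic energy at ωB97M-V/def2-TZVP//B3LYP-D3(BJ)/def2-SVP in the gas phase and a barrier is counted from the reactant at its lowest located minimum, unless something else is named. The calculation gives a 31.7 kcal/mol barrier above the reactant at its lowest located minimum, in electronic energy at ωB97M-V/def2-TZVP//B3LYP-D3(BJ)/def2-SVP in the gas phase. Concerning the height of that saddle point, the blind forecast of 22.0 kcal/mol for the barrier in electronic energy above the reactant at its lowest located minimum at ωB97M-V/def2-TZVP//B3LYP-D3(BJ)/def2-SVP in the gas phase came out 9.7 kcal/mol too low.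

We now walk along the kinds of energy. The first rung of our ladder is a 30.9 kcal/mol barrier above the reactant at its lowest located minimum, in electronic energy with zero-point energy at ωB97M-V/def2-TZVP//B3LYP-D3(BJ)/def2-SVP in the gas phase. The next rung is a 30.6 kcal/mol barrier above the reactant at its lowest located minimum, in enthalpy at ωB97M-V/def2-TZVP//B3LYP-D3(BJ)/def2-SVP in the gas phase. The free energy of activation is the difference in free energy between the saddle point and the reactant. On the board it appears as a 31.5 kcal/mol barrier above the reactant at its lowest located minimum, in free energy (harmonic, 1 atm) at ωB97M-V/def2-TZVP//B3LYP-D3(BJ)/def2-SVP in the gas phase. The low modes get their own treatment in a 31.2 kcal/mol barrier above the reactant at its lowest located minimum, in free energy (low modes after Grimme, 1 atm) at ωB97M-V/def2-TZVP//B3LYP-D3(BJ)/def2-SVP in the gas phase. Then we change the standard state and write down a 31.5 kcal/mol barrier above the reactant at its lowest located minimum, in free energy (harmonic, 1 M) at ωB97M-V/def2-TZVP//B3LYP-D3(BJ)/def2-SVP in the gas phase, with a 31.2 kcal/mol barrier above the reactant at its lowest located minimum, in free energy (low modes after Grimme, 1 M) at ωB97M-V/def2-TZVP//B3LYP-D3(BJ)/def2-SVP in the gas phase beside it.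

We go back to the bare electronic energy and start the count at the end of the path itself. That zero carries a 31.7 kcal/mol barrier above the minimum at the reactant end of the path, in electronic energy at ωB97M-V/def2-TZVP//B3LYP-D3(BJ)/def2-SVP in the gas phase.

Where does the step lead? We write down a reaction energy of -6.6 kcal/mol between the minima at the two ends of the path, in electronic energy at B3LYP-D3(BJ)/def2-SVP in the gas phase. The step also has a reaction energy of 3.5 kcal/mol between the minima at the two ends of the path, in electronic energy at ωB97M-V/def2-TZVP//B3LYP-D3(BJ)/def2-SVP in the gas phase. The board adds a reaction energy of 2.3 kcal/mol between the reactant and the product, each at its lowest located minimum, in electronic energy at ωB97M-V/def2-TZVP//B3LYP-D3(BJ)/def2-SVP in the gas phase. The blind forecast of 5.0 kcal/mol for the reaction energy in electronic energy between the reactant and the product, each at its lowest located minimum at ωB97M-V/def2-TZVP//B3LYP-D3(BJ)/def2-SVP in the gas phase came out 2.7 kcal/mol too high.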